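What does this step's barrier come to in each of two calculations, and what should I allow for on a next step of its kind?

Begin with what sits on the reacting atoms in `Br[C:6]([CH:9]=[CH2:4])=[CH2:5].C[C:2]#[C:3]C#N>>C[C:2]1=[C:3](C#N)[CH2:4][CH:9]=[C:6](Br)[CH2:5]1`: a bromine on C6, a methyl group on C2 and a cyano group on C3. The step drawn here, read from left to right, is a Diels-Alder reaction with an alkyne as the dienophile. The diene is `[CH2:4]=[CH:9][C:6](=[CH2:5])Br`: its chain of four carbons runs C4, C9, C6, C5, with methylene ends at C4 and C5 and one hydrogen on C9. The alkyne is `C[C:2]#[C:3]C#N`, with C2 and C3 as the two carbons of its triple bond. Two bonds form, C4-C3 and C5-C2, and each joins a methylene end of the diene to an alkyne carbon. Within the diene chain, C9-C6 rises to a double bond, while C4-C9 and C6-C5 drop to single bonds. C3-C2 drops to a double bond. At the saddle point the reacting atoms form a ring of six atoms. The product `C[C:2]1=[C:3](C#N)[CH2:4][CH:9]=[C:6](Br)[CH2:5]1` holds a new ring of six carbons, in which C4 and C5 are saturated methylene groups.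

Gas phase, electronic energies, barriers from the separated molecules; the geometries come from B3LYP-D3(BJ)/def2-SVP. From B3LYP-D3(BJ)/def2-SVP to B3LYP-D3(BJ)/def2-TZVP this step's barrier goes from 17.2 kcal/mol to 19.5 kcal/mol: by +2.3 kcal/mol. Its class, 377 steps computed alike, has a median of +2.9 kcal/mol for that change, with eight of ten from +2.1 kcal/mol to +4.0 kcal/mol: this step lies inside that span. For a next step computed alike expect the barrier at B3LYP-D3(BJ)/def2-TZVP within 1.1 kcal/mol of its barrier at B3LYP-D3(BJ)/def2-SVP plus the class's median: eight of ten or more of the steps counted came within the allowance. Before anything is added, this step's two barriers stand 2.3 kcal/mol apart; the median puts the sum at 20.1 kcal/mol, a distance of 0.6 kcal/mol: within the allowance. This step does not belong to the 377 steps counted.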